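`Br[C:2]#[N+:1][O-:7].CCN(C)[C:4]#[N:6]`

The question is how high the barrier lies when four different nitrile oxides add to one and the same cyanamide, and which other quantity changes from member to member along with it.

The one position that varies is the group on C2, and four groups are tried there: bromo, trifluoromethyl, vinyl and methyl. The bromo member, as drawn, is `Br[C:2]#[N+:1][O-:7].CCN(C)[C:4]#[N:6]>>CCN(C)[c:4]1[o:7][n:1][c:2](Br)[n:6]1`. The other three start from `[O-][N+]#CC(F)(F)F`, `C=CC#[N+][O-]` and `CC#[N+][O-]`, and each meets the same partner, `CCN(C)C#N`.

All four members change the same bonds. C2-N6 forms and O7-C4 forms, so two new bonds join the two molecules. C2-N1 and N6-C4 are triple bonds as drawn in the reactants and ring bonds in the product. At the transition state the reacting atoms form a ring of five atoms.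

The difference between the members sits directly on the reacting atoms: the varied group is bonded to C2, the atom that takes up the new bond to N6. The amino group on C4 is common to all four. As drawn, the members fall into two groups by the atom bonded to C2: bromine in the bromo member, carbon in the other three. Among those three, the vinyl group brings a carbon-carbon double bond next to C2, while the carbons of the methyl and trifluoromethyl groups carry single bonds, to hydrogen in the one and to fluorine in the other.

How high is the barrier in each member? Unless something else is named, an energy here is an electronic energy at ωB97M-V/def2-TZVP on geometries from B3LYP-D3(BJ)/def2-SVP in the gas phase, and a barrier is counted from the separated molecules. In the calculation, in rising order of the barrier in electronic energy above the separated molecules at ωB97M-V/def2-TZVP//B3LYP-D3(BJ)/def2-SVP in the gas phase: the vinyl member, 10.5 kcal/mol, and the bromo member, 10.7 kcal/mol, and the trifluoromethyl member, 10.9 kcal/mol, and the methyl member, 11.4 kcal/mol, about the same. The width of the series comes to a range of 0.9 kcal/mol between the lowest and the highest value of the barrier in electronic energy above the separated molecules at ωB97M-V/def2-TZVP//B3LYP-D3(BJ)/def2-SVP in the gas phase in the series.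

Which other quantity changes from member to member? The reaction energy is the next to ask about. Computed for all four, in rising order of the reaction energy in electronic energy between the separate, relaxed molecules of the two sides at ωB97M-V/def2-TZVP//B3LYP-D3(BJ)/def2-SVP in the gas phase: the bromo member, -75.9 kcal/mol; the trifluoromethyl member, -74.4 kcal/mol; the vinyl member, -69.9 kcal/mol, and the methyl member, -69.2 kcal/mol, about the same.

Then comes the place of the saddle point on the path. How far have the two forming bonds come there? The bond orders are of Wiberg's kind, in the IAO basis and the charges are IAO charges, at B3LYP-D3(BJ)/def2-SVP. The transition state is early in all four members. The two forming bonds have made 18% of their change in bond order on average at the transition state of the bromo member, and the two forming bonds have made 19% of their change in bond order on average at the transition state of the trifluoromethyl member. The two forming bonds have made 20% of their change in bond order on average at the transition state of the vinyl member, and the two forming bonds have made 20% of their change in bond order on average at the transition state of the methyl member.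

C2 carries the varied group. The distance to ask about is C2-N6. In the optimised structures, in rising order of the length of C2-N6 at the transition state: the trifluoromethyl member, 1.94 Å; the vinyl member, 2.02 Å, and the bromo member, 2.04 Å, and the methyl member, 2.04 Å, about the same.

What charge does C2 itself carry at that point? For this atom the calculation has, in rising order of the charge on C2 at the transition state: the bromo member, -0.04 e; the trifluoromethyl member, 0.03 e; the methyl member, 0.13 e, and the vinyl member, 0.13 e, about the same.

How evenly do the two new bonds change across the members? Computed for the four, in rising order of the synchronicity at the transition state: the trifluoromethyl member, 0.53; the vinyl member, 0.70, and the bromo member, 0.73, about the same; the methyl member, 0.79.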